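In the reaction `COc1cccc([C:4]#[N+:5][N-:7][C:9](OC)=[O:3])c1>>COc1cccc(-[c:4]2[o:3][c:9](OC)[n:7][n:5]2)c1`, C4 carries a phenyl ring with a methoxy group in the meta position and is triple-bonded to N5. N5 bears a formal positive charge, and its neighbour N7 bears a formal negative charge. N7 is bonded to the carbon C9 of a methoxycarbonyl group, in which C9 carries the doubly bonded oxygen O3 and a methoxy group. The reactant is an open chain of five atoms, C4, N5, N7, C9 and O3, attached to the phenyl ring at C4 and with the methoxy group on C9; the phenyl ring is its only ring. C4 and O3 are the two ends of this chain. In one step these ends join: C4-O3 forms and closes a ring of five atoms. In the same step, C9-O3 drops to a single bond, N7-C9 rises to a double bond, and C4-N5 changes from a triple to a double bond. No bond breaks as drawn. The product is a neutral molecule in which the new ring holds one oxygen, two adjacent nitrogens and two carbons. O3 now links C4 and C9, and the formal charges on N5 and N7 are gone.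

Of this reaction's class 31 reactions are computed by us and summarised on a card (the numbers of one class's reactions, counted together); each is, as drawn, a ring closure of an N-acyl nitrile imine to a 1,3,4-oxadiazole; these reactions all start from a nitrile imine with a methoxycarbonyl group on the end nitrogen and a carbon group on the nitrile carbon. Energies are electronic energies at ωB97M-V/def2-TZVP//B3LYP-D3(BJ)/def2-SVP in the gas phase; a barrier counts from the minimum at the reactant end of the path. Half of the card's barriers lie under 7.0 kcal/mol, half over it; the middle eight tenths reach from 6.4 kcal/mol to 7.9 kcal/mol. With each member left out in turn, the median of the others misses its barrier by 0.6 kcal/mol on the mean and comes within two kcal/mol for 90% of them. The other members' median gives this reaction 7.0 kcal/mol. For this reaction the calculation gives a barrier of 7.1 kcal/mol. Against the card's middle eight tenths this barrier lies inside the span. The estimate stands 0.1 kcal/mol too low, which is smaller than the 0.6 kcal/mol that the card errs by on the mean. At the saddle point, in eight of ten of the card's reactions C4-O3 measures between 2.17 Å and 2.24 Å; the card's estimate is 2.23 Å, the calculated length 2.22 Å.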